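Groups at the reacting atoms, straight from the drawing: `Fc1cc(F)cc([CH2:6][OH:4])c1.C/[CH:2]=[N:3]/C>>Fc1cc(F)cc([CH:6]=[O:4])c1.C[CH2:2][NH:3]C`. As drawn, from left to right, this step is an uncatalysed transfer of two hydrogens from an alcohol to an imine.

On the left stands a difluorobenzyl alcohol. Its C6 is a methylene carbon: it bears O4, the hydrogen H6, a second hydrogen that is not on the list of changes, and the aromatic ring. O4 bears H4 and is otherwise bound to C6 alone. The ring has six carbons, and its two fluorines stand meta to the ring carbon that holds C6, one on each side, so neither fluorine is on a carbon next to that one.

The partner is a small imine. C2 bears a methyl group and one hydrogen, N3 bears a methyl group, and the drawing puts these two methyl groups trans across the C2-N3 double bond. N3 carries no hydrogen here.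

Now the bookkeeping. H6 goes from carbon to carbon: H6-C6 breaks and H6-C2 forms. H4 goes from oxygen to nitrogen: O4-H4 breaks and H4-N3 forms. That makes two bonds formed and two broken, all four of them to hydrogen. C6-O4 rises to a double bond, and C2-N3 drops to a single bond. Neither the fluorines nor the methyl groups appear on the list of changes.

What is new on the right: C6 is an aldehyde carbon with a double bond to O4, C2 is the methylene carbon of an ethyl group, and N3 is a secondary amine nitrogen bearing the former H4.

The geometries come from B3LYP-D3(BJ)/def2-SVP; the barriers, electronic energies in the gas phase, count from the separated molecules. 16.0 kcal/mol at B3LYP-D3(BJ)/def2-SVP, 20.8 kcal/mol at B3LYP-D3(BJ)/def2-TZVP: this step's barrier moves by +4.8 kcal/mol between the two. For that change the class's median is +6.1 kcal/mol over 31 steps computed alike; eight of ten lie between +5.0 kcal/mol and +7.1 kcal/mol; this step lies under the lower end of that span. Add the class's median to a barrier at B3LYP-D3(BJ)/def2-SVP: in eight of ten or more of these steps the sum lay within 1.1 kcal/mol of the barrier at B3LYP-D3(BJ)/def2-TZVP; on a next step of the class allow for as much. For this step the sum is 22.1 kcal/mol and the barrier at B3LYP-D3(BJ)/def2-TZVP 20.8 kcal/mol: 1.3 kcal/mol apart, outside the allowance.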